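The bonds to be made and broken are read from `FC(F)c1ccc([C:7]2=[CH:5][C:2](=[O:3])[C:10](=[O:8])[O:6]2)cc1>>FC(F)c1ccc([C:7]([CH:5]=[C:2]=[O:3])=[O:6])cc1.[C-:10]#[O+:8]`. Two bonds break, O6-C10 and C10-C2. Nothing new is joined: every other change is one of bond order between atoms already linked. The reactant `[O:3]=[C:2]1[CH:5]=[C:7](c2ccc(C(F)F)cc2)[O:6][C:10]1=[O:8]` is a five-membered ring of one oxygen and four carbons. O6 is the ring oxygen and links C7 to C10. C10 and C2 are adjacent carbonyl carbons, bearing O8 and O3. C5 carries a hydrogen and is double-bonded to C7, which bears the aryl group. That group is a phenyl ring with a difluoromethyl group para to C7, and none of its bonds stands among those that change.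

The unit of C10 and O8 is the part that departs. C10 is held to the ring by O6-C10 and C10-C2, and when both of these break, it leaves as carbon monoxide, `[C-:10]#[O+:8]`. C10-O8 rises to the triple bond drawn for that molecule, with a negative formal charge on C10 and a positive one on O8. The rest of the ring opens to the chain `[O:3]=[C:2]=[CH:5][C:7](=[O:6])c1ccc(C(F)F)cc1`. O6 is left bound to C7 alone, and O6-C7 rises to a double bond. C7 is now a ketone carbon holding the aryl group. In the same step the carbon chain reorganises: C5-C7 drops to a single bond and C2-C5 rises to a double bond. C2 ends as the ketene carbon, doubly bonded to C5 and to O3. A count of the bonds as drawn closes the balance: C7, C5 and C2 each hold four, and O6 holds two. One molecule gives two, and the five-membered ring is gone.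

The question left is how high the saddle point between `[O:3]=[C:2]1[CH:5]=[C:7](c2ccc(C(F)F)cc2)[O:6][C:10]1=[O:8]` and the two products stands. Energies are electronic, at B3LYP-D3(BJ)/def2-SVP; the barrier is counted from the minimum at the reactant end of the path; each number in a solvent rests on single points at the gas-phase geometries and is set against the gas phase; 0.5 kcal/mol or less counts as about the same. The calculation arrives at a barrier of 28.1 kcal/mol in the gas phase. For acetonitrile, the conductor-like model raises the barrier by 3.5 kcal/mol; SMD raises it by 4.8 kcal/mol. For toluene, the conductor-like model raises the barrier by 1.9 kcal/mol; SMD raises it by 3.0 kcal/mol. In the conductor-like model the barrier comes out 1.6 kcal/mol higher in acetonitrile than in toluene. Charges are IAO charges. The labelled atoms are, as drawn in the reactant, the ring atoms O6, C7, C5, C2 and C10 and the two carbonyl oxygens O3 and O8, and the bonds that change at them are O6-C10 and C10-C2, which break, and O6-C7, C10-O8, C2-C5 and C5-C7, which change order. Signs aside, the labelled atoms bear about as much charge at the transition state as at the reactant end of the path. Of every 100 steps computed alike whose labelled atoms bear about as much charge, signs aside, at the transition state, acetonitrile in the conductor-like model lowers the barrier in 47, leaves it about the same in 35 and raises it in 18: this step is one of the 18 with the higher barrier; in SMD acetonitrile raises this step's barrier.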